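On seeing `CC(=O)O[C@@:2](C)([CH2:3][CH:5]=[CH2:4])[CH:8]=[CH2:6]` and `CC(=O)O/[C:2](C)=[CH:8]\[CH2:6][CH2:4][CH:5]=[CH2:3]`, the forecaster thought of a sigmatropic shift of a diene running through a six-membered array of reacting atoms. The drawn structures fix the bookkeeping. C3-C2 breaks and C4-C6 forms. C2 is the quaternary carbon: it bears a methyl group, the oxygen of the acetate, the methylene C3 and the vinyl carbon C8. In the product C2 has become one end of the alkene that carries the acetate oxygen, and the chain ends in a new terminal alkene at C3.

The forecaster reasoned that the lone pairs of the ester oxygen would feed electron density into C2 as its bond to the methylene stretches. It thought that a fully substituted carbon should also let go of a neighbour more readily than an unsubstituted one. Both effects were expected to ease the cleavage, and the forecaster concluded that the barrier should lie under that of the parent rearrangement. For the geometry, the forecaster pictured a breaking bond stretched beyond a normal single bond. The forming bond was expected to be still long at the saddle point. The forecaster judged that the product, an enol ester with a trisubstituted alkene, should lie below the reactant in energy. A step of that kind, it reasoned, should have its transition state shifted toward the reactant side, and the guess for its position was therefore early.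

The calculation locates a chair arrangement in which the reacting atoms form a ring of six. In the optimised structure the new contact appears as C4-C6 measuring 2.14 Å at the transition state, against C4-C6 measuring 1.55 Å at the product end of the path. On this distance, the blind forecast of 2.20 Å for C4-C6 at the transition state was 0.06 Å too long, which counts as a hit. The bond that is given up starts as C3-C2 measuring 1.55 Å at the reactant end of the path and is found as C3-C2 measuring 2.11 Å at the transition state. The forecast of 2.25 Å for C3-C2 was 0.14 Å too long, which counts as a hit.

The height of the saddle point needs a convention: barriers are counted from the reactant at its lowest located minimum; unless something else is named they are given in free energy (harmonic, 1 atm), in the gas phase, at ωB97M-V/def2-TZVP//B3LYP-D3(BJ)/def2-SVP. For this rearrangement the computed result is a barrier in free energy (harmonic, 1 atm) above the reactant at its lowest located minimum at ωB97M-V/def2-TZVP//B3LYP-D3(BJ)/def2-SVP in the gas phase that comes to 39.7 kcal/mol. Regarding that height, the blind forecast of 29.0 kcal/mol for the barrier in free energy (harmonic, 1 atm) above the reactant at its lowest located minimum at ωB97M-V/def2-TZVP//B3LYP-D3(BJ)/def2-SVP in the gas phase was 10.7 kcal/mol too low. The two sides of the reaction are separated by a -1.8 kcal/mol reaction energy in free energy (harmonic, 1 atm) between the separate, relaxed molecules of the two sides at ωB97M-V/def2-TZVP//B3LYP-D3(BJ)/def2-SVP in the gas phase.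

What remains is where on the way from reactant to product the saddle point stands. Lengths alone do not say this, and a second convention is needed: by bond order is meant the Wiberg bond order in the IAO basis, by charge the IAO charge, at B3LYP-D3(BJ)/def2-SVP. The two sigma bonds appear as C4-C6 with a bond order of 0.43 at the transition state and C3-C2 with a bond order of 0.44. The four bonds of the two allyl fragments are C5-C3 with a bond order of 1.42, C2-C8 with a bond order of 1.35 and C4-C5 with a bond order of 1.47, joined by C8-C6 with a bond order of 1.48. Expressed as progress, C4-C6 stands at 44% of its change in bond order, and C3-C2 stands at 54% of its change in bond order. Over both, the two forming and breaking bonds have made 49% of their change in bond order on average. The structure also has a synchronicity of 0.90 at the transition state, and along the path the bonds change in one stage. As to the position of the saddle point, the blind forecast that the transition state would be early does not hold: this is a central transition state.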